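`CC(C)[CH:2]=[C:1]=O.COC(=O)OC[CH:3]=[O:4]`

An isopropyl group and one hydrogen sit on C2 of the ketene `CC(C)[CH:2]=[C:1]=O`, whose C1 carries the terminal oxygen. In the aldehyde `COC(=O)OC[CH:3]=[O:4]`, C3 is doubly bonded to O4 and bears one hydrogen and a methylene group, and that methylene carries the oxygen of a methyl carbonate group. The reaction, with its reacting atoms labelled, is `CC(C)[CH:2]=[C:1]=O.COC(=O)OC[CH:3]=[O:4]>>COC(=O)OC[C@@H:3]1[C@H:2](C(C)C)[C:1](=O)[O:4]1`. The step drawn here, read from left to right, is a [2+2] cycloaddition of a ketene with a carbonyl compound to a beta-lactone. The product `COC(=O)OC[C@H:3]1[O:4][C:1](=O)[C@H:2]1C(C)C` contains a four-membered ring of three carbons and one oxygen. Two bonds are new on the product side: C2-C3 forms between the substituted carbon of the ketene and the aldehyde carbon, and C1-O4 forms between the central carbon of the ketene and the aldehyde oxygen. Two double bonds are gone: C2-C1 drops to a single bond, and C3-O4 drops to a single bond. C1 now has C2 and O4 as its ring neighbours, and its carbonyl oxygen stands outside the ring. C2 and C3 are both drawn as stereocentres in the product, each now with four different groups around it. Reaction energies are differences between the separate, relaxed molecules of the two sides; both levels are run on one set of geometries, from B3LYP-D3(BJ)/def2-SVP; all energies are electronic energies in the gas phase. This step's reaction energy reads -32.7 kcal/mol at M06-2X/def2-TZVP and -34.7 kcal/mol at ωB97M-V/def2-TZVP: the reaction energy shifts by -2.0 kcal/mol. Within the class, over 383 counted steps, the median shift is -1.7 kcal/mol, with eight of ten between -2.2 kcal/mol and -1.2 kcal/mol; this step, one of those counted, lies inside that span. With a further step of this class in hand, take 1.7 kcal/mol off its reaction energy at M06-2X/def2-TZVP to estimate the one at ωB97M-V/def2-TZVP, usually to within 0.5 kcal/mol, as far as that span reaches from the median; such a margin covers the move from one level to the other and says nothing of the error left at the second. For this step the rule yields -32.7 kcal/mol less 1.7 kcal/mol, that is -34.4 kcal/mol, against -34.7 kcal/mol at ωB97M-V/def2-TZVP, 0.3 kcal/mol away, inside the margin.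

How often such an estimate holds was counted on some computed cases of the class; for further cases it may hold less often.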